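`CC(C)O[C@@H:5]1[C:4](C)=[CH:3][S:1]1>>CC(C)O/[CH:5]=[C:4](\C)[CH:3]=[S:1]`

`C[Si](C)(C)C[C@H:5]1[C:4](C)=[CH:3][S:1]1>>C[Si](C)(C)C/[CH:5]=[C:4](\C)[CH:3]=[S:1]`

Read from left to right, both reactions drawn here are of one class: each is a four-electron ring opening of a 2H-thiete.

Both the isopropoxy member and the (trimethylsilyl)methyl member start from the same ring of four atoms: sulfur S1, then C3, C4 and C5, closed by the bond from C5 back to S1. In each, C3 carries one hydrogen and is joined to C4 by a double bond, and C4 bears a methyl group. C5 is the saturated ring carbon, with one hydrogen and one substituent. One bond breaks in each reaction, S1-C5, and no bond forms between new partners. S1-C3 rises to a double bond, C4-C5 rises to a double bond, and C3-C4 drops to a single bond. The one group that is changed sits on C5, an atom that loses a bond in the opening: the isopropoxy member has an isopropoxy group there, attached through its oxygen, and the (trimethylsilyl)methyl member has a (trimethylsilyl)methyl group, attached through its methylene carbon, which in turn carries a silicon with three methyl groups. That group's own bond to C5 is drawn as a single bond on both sides of each reaction. Each product is an open chain with no ring left: a thioaldehyde end at C3 and S1, joined through C3-C4 to a carbon-carbon double bond between C4 and C5 that bears the methyl group on C4 and the changed group on C5.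

The geometries come from B3LYP-D3(BJ)/def2-SVP for both levels; the two barriers have the same kind of zero: the reactant at its lowest located minimum; which barrier is the lower is said only for gaps over 1.0 kcal/mol; electronic energy and the gas phase apply to every barrier here.

At B3LYP-D3(BJ)/def2-SVP the calculation gives 8.8 kcal/mol for the isopropoxy member and 15.9 kcal/mol for the (trimethylsilyl)methyl member; the isopropoxy member's is the lower by 7.1 kcal/mol.

The isopropoxy member's barrier stands at 9.1 kcal/mol and the (trimethylsilyl)methyl member's at 15.4 kcal/mol at B3LYP-D3(BJ)/def2-TZVP, a gap of 6.3 kcal/mol with the isopropoxy member as the lower.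

Between B3LYP-D3(BJ)/def2-SVP and B3LYP-D3(BJ)/def2-TZVP the two barriers move by +0.3 kcal/mol (the isopropoxy member) and -0.5 kcal/mol (the (trimethylsilyl)methyl member); taken as the (trimethylsilyl)methyl member's barrier less the isopropoxy member's, the gap is +7.1 kcal/mol at B3LYP-D3(BJ)/def2-SVP and +6.3 kcal/mol at B3LYP-D3(BJ)/def2-TZVP, a move of 0.8 kcal/mol.

With 114 pairs of 91 reactions of this class counted, 0.2 kcal/mol is the median size of a barrier's move and 0.3 kcal/mol that of a gap's; eight of ten gaps move by 0.6 kcal/mol or less; of the 72 pairs whose gap is called at B3LYP-D3(BJ)/def2-SVP, the order at B3LYP-D3(BJ)/def2-TZVP is the same in 66, the reverse in none and too close to call in 6; this pair is one of those counted.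

As for a further pair of this class, the estimate of the gap at B3LYP-D3(BJ)/def2-TZVP is the gap at B3LYP-D3(BJ)/def2-SVP, to within 0.6 kcal/mol in eight cases of ten; a barrier by itself moves by 0.2 kcal/mol in the median, no further than a gap (0.3 kcal/mol); how true either level is lies outside these numbers.

For this pair the gap's move is 0.8 kcal/mol: beyond the 0.6 kcal/mol that covers eight cases of ten; the order of the two holds, with the isopropoxy member the lower at B3LYP-D3(BJ)/def2-SVP as at B3LYP-D3(BJ)/def2-TZVP.

How often such an estimate holds was counted on some computed cases of the class; for further cases it may hold less often.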